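Start with what you can read off the drawing: `[cH:10]1[cH:6][n:2][n:7][cH:11][n:8]1.[CH2:1]=[CH2:3]>>[CH:10]1=[N:8][C@@H:11]2[N:7]=[N:2][C@H:6]1[CH2:1][CH2:3]2`. The ring has hydrogen on C6 and on C11, and those are the two ring carbons that take new bonds. C6 stands next to N2 and C10, while C11 stands between N7 and N8. The alkene has hydrogen at both ends, C1 and C3. Call this the hydrogen member. Now the methylseleno member: `[cH:10]1[cH:6][n:2][n:7][cH:11][n:8]1.C[Se][CH:3]=[CH2:1]>>C[Se][C@H:3]1[C@@H:11]2[N:7]=[N:2][C@@H:6]([CH:10]=[N:8]2)[CH2:1]1`. You have the same ring and the same labels, with one change: C3 carries a methylseleno group in place of a hydrogen. Where does that group sit relative to the reacting atoms? Right on one of them. C6-C1 forms and C11-C3 forms, so the group stands on a carbon that gains a bond. In the drawn product, N2-N7 and C10-N8 are double bonds.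

What would you predict from the drawing alone? The forecaster reasoned that the barrier would depend on how well the filled pi orbital of the alkene met the empty pi orbital of the ring. The unsubstituted alkene would serve as the baseline. The lone pair on selenium should lift the filled level of the alkene and place the larger orbital coefficient on C1. The forecaster thought that this would suit C6 as the electrophilic end of the ring. Some conjugation between selenium and the alkene would be lost as C3 pyramidalized, and the forecaster judged that cost small. The forecaster concluded that the methylseleno member would have the lower barrier and guessed a size for the gap.

Energies are given in electronic energy at ωB97M-V/def2-TZVP//B3LYP-D3(BJ)/def2-SVP in the gas phase, unless something else is named, and a barrier is counted from the separated molecules. Concerning the direction of the effect, the blind forecast that the methylseleno member would have the lower barrier does not hold: the barrier in electronic energy above the separated molecules at ωB97M-V/def2-TZVP//B3LYP-D3(BJ)/def2-SVP in the gas phase for the hydrogen member, 18.3 kcal/mol, is lower than that for the methylseleno member, 20.4 kcal/mol. The blind forecast of 4.0 kcal/mol for the gap by which the methylseleno member would lie below the other, both barriers taken in electronic energy above the separated molecules at ωB97M-V/def2-TZVP//B3LYP-D3(BJ)/def2-SVP in the gas phase, came out 6.1 kcal/mol too large. Swap hydrogen for methylseleno on C3, and the barrier in electronic energy above the separated molecules at ωB97M-V/def2-TZVP//B3LYP-D3(BJ)/def2-SVP in the gas phase of the methylseleno member lies 2.1 kcal/mol above that of the hydrogen member.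

Now go to the transition states and take the bonds one at a time. The group stands on C3. The bond that C3 makes is C11-C3, so start there. C11-C3 at the transition state of the hydrogen member, 2.13 Å, is shorter than that bond at the transition state of the methylseleno member, 2.22 Å. What of the other end of the alkene, where C1 meets C6? C6-C1 at the transition state of the methylseleno member, 2.04 Å, is shorter than that bond at the transition state of the hydrogen member, 2.16 Å. Stay inside the methylseleno member and set its two bonds side by side: C11-C3 at the transition state of the methylseleno member, 2.22 Å, is longer than C6-C1, 2.04 Å.

For progress along a bond you need a measure: bond orders are Wiberg bond orders in the IAO basis, at B3LYP-D3(BJ)/def2-SVP. With that measure in hand, C11-C3 and C6-C1 are about equally far along at the transition state of the hydrogen member. How far have the forming bonds come across the pair? The mean share of their change in bond order that the two forming bonds have made at the transition state of the hydrogen member, 41%, and that at the transition state of the methylseleno member, 43%, are about the same. And how evenly do they change? The synchronicity at the transition state of the hydrogen member, 0.99, is larger than that at the transition state of the methylseleno member, 0.87. Where on the path do the saddle points stand? The transition state is central in both members. Where does the step end? The reaction energy in electronic energy between the separate, relaxed molecules of the two sides at ωB97M-V/def2-TZVP//B3LYP-D3(BJ)/def2-SVP in the gas phase for the methylseleno member, -17.7 kcal/mol, is higher than that for the hydrogen member, -21.1 kcal/mol. And with the method that produced the geometries? The barrier in electronic energy above the separated molecules at B3LYP-D3(BJ)/def2-SVP in the gas phase for the hydrogen member, 14.9 kcal/mol, is lower than that for the methylseleno member, 16.5 kcal/mol.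

Does the C11-C3 distance at the transition state go along with the barrier?

In this pair the lower barrier in electronic energy above the separated molecules at ωB97M-V/def2-TZVP//B3LYP-D3(BJ)/def2-SVP in the gas phase goes with the shorter C11-C3 distance at the transition state.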